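Which bonds are new, which are gone, and between which labelled atoms, in the step `C[N+:4](=[CH2:3])[N-:6]C(=O)C(F)(F)F.Cl[C:8]#[CH:9]>>C[N:4]1[CH2:3][C:8](Cl)=[CH:9][N:6]1C(=O)C(F)(F)F`?

In `C[N+:4](=[CH2:3])[N-:6]C(=O)C(F)(F)F` a trifluoroacetyl group sits on N6, the atom with the formal negative charge, and a methyl group sits on N4, the atom with the formal positive charge. N4 stands between the two reacting atoms of this molecule, the methylene end C3 and N6. The second molecule, `Cl[C:8]#[CH:9]`, is chloroacetylene: chlorine sits on C8 and hydrogen on C9, the two ends of the triple bond. As drawn, from left to right, this step is a 1,3-dipolar cycloaddition of an azomethine imine to an alkyne.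

The product side holds one molecule, `C[N:4]1[CH2:3][C:8](Cl)=[CH:9][N:6]1C(=O)C(F)(F)F`, with a five-membered ring of N4, C3, C8, C9 and N6. Each reactant brings two atoms to the new ring bonds. Two bonds form: C3-C8 joins the methylene end to the chlorine-bearing carbon, and N6-C9 joins the acylated nitrogen to the hydrogen-bearing carbon. Gone are one of the two bonds between C3 and N4 and one of the three between C8 and C9: C3-N4 drops to a single bond, and C8-C9 drops to a double bond. N4 and N6 are drawn without formal charge on the product side.

Geometries, harmonic frequencies and energies are all computed at B3LYP-D3(BJ)/def2-SVP in the gas phase; the class is one in which two molecules become one; a reaction energy here is the product side's energy less the reactant side's, taken between the separate, relaxed molecules of the two sides. The correction of this step is +4.2 kcal/mol: its reaction energy is -66.2 kcal/mol in electronic energy and -62.0 kcal/mol with zero-point energy. Zero-point energy is what vibrations hold even at absolute zero; where two molecules join, part of their translation and rotation turns into new vibrations, which add to the product side's zero-point energy. For the 22,029 computed steps of whatever class in which two molecules become one, the largest with 28 non-hydrogen atoms, the median correction is +4.5 kcal/mol, four in five from +3.4 kcal/mol to +5.6 kcal/mol; for a similar step of a class not counted here: add 4.5 kcal/mol to its electronic reaction energy; margin 1.1 kcal/mol. That count is mostly of cycloadditions, though, and a whole class of any kind can lie outside its margin. For the 137 steps counted in this class alone the correction has a median of +4.4 kcal/mol and spans +4.0 kcal/mol to +4.7 kcal/mol in four cases of five; this step's own correction lies inside that range. The reaction energy with zero-point energy of a further step of this class is estimated by its electronic reaction energy plus 4.4 kcal/mol, the margin being 0.4 kcal/mol (how far that range reaches from its median); both margins are on the correction between the two kinds of energy, neither on the level's own error. On this step, by the count of molecules alone, -66.2 kcal/mol plus 4.5 kcal/mol gives -61.7 kcal/mol, 0.3 kcal/mol from the computed -62.0 kcal/mol: inside the count's margin of 1.1 kcal/mol. The class's rule, worked likewise: -66.2 kcal/mol plus 4.4 kcal/mol gives -61.8 kcal/mol, 0.2 kcal/mol from the computed -62.0 kcal/mol, inside the class's margin of 0.4 kcal/mol; on this step the class's rule is the closer of the two.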